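Read off the drawn reactant `CO/[CH:3]=[CH:6]\[O:2][CH2:9]/[CH:8]=[CH:5]/C`, the reacting atoms form an open chain of six: C3, C6, O2, C9, C8 and C5. C3 and C6 are joined by a double bond, and C3 carries a methoxy group. O2 links C6 to the methylene carbon C9. C8 and C5 share the second double bond, and C5 bears a methyl group. In the product `CO[C@@H:3]([C@@H:5](C)[CH:8]=[CH2:9])[CH:6]=[O:2]` the chain has been reconnected. C3-C5 forms as a new single bond and O2-C9 breaks. C6-O2 rises to a double bond, the aldehyde carbonyl, and C9-C8 rises to a double bond, the terminal alkene. C3-C6 drops to a single bond, and C8-C5 drops to a single bond. C3 and C5 become stereocentres. At the transition state the six reacting atoms form a ring in a chair shape.

What would one anticipate from these structures alone? The forecaster reasoned that the methoxy group on C3 should lower the barrier, on the mistaken premise that it would stabilise partial positive character on the vinyl ether part as the carbon-oxygen bond loosens; in a Claisen rearrangement that part is the enolate-like, partially negative one. It thought the methyl group on C5 would perturb the electronics only mildly. The forecaster argued that O2-C9 should stretch before C3-C5 contracts, because the oxygen would be a good leaving partner. It pictured a single saddle point on a path that would run in one stage. The forecaster judged that the chair should keep the transition state near the middle, so its guess was a central one.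

The conventions come before any value: barriers are counted from the minimum at the reactant end of the path; unless something else is named they are given in electronic energy, in the gas phase, at B3LYP-D3(BJ)/def2-SVP, and by bond order is meant the Wiberg bond order in the IAO basis.

The place to begin is the start of the stretch, with attention on the distance across the open ends of the chain and on the ether bond. There, 4% into the stretch of the path in which the bonds change, the electronic energy at B3LYP-D3(BJ)/def2-SVP in the gas phase stands at 10.5 kcal/mol above the minimum at the reactant end of the path; C3-C5 is 2.73 Å long (bond order 0.04), O2-C9 is 1.54 Å long (0.84). The next thing to locate is the top of the profile, and the transition state lies at 39% of the stretch of the path in which the bonds change. The climb to it comes out as a barrier of 22.3 kcal/mol in electronic energy above the minimum at the reactant end of the path at B3LYP-D3(BJ)/def2-SVP in the gas phase. Single points on the same geometries give a barrier of 29.5 kcal/mol in electronic energy above the minimum at the reactant end of the path at ωB97M-V/def2-TZVP//B3LYP-D3(BJ)/def2-SVP in the gas phase. On the height, the blind forecast of 26.0 kcal/mol for the barrier in electronic energy above the minimum at the reactant end of the path at B3LYP-D3(BJ)/def2-SVP in the gas phase was 3.7 kcal/mol too high.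

How do the two sigma bonds compare at the saddle point? The bond orders show that at the transition state, C3-C5 is less advanced than O2-C9. Along the whole stretch, O2-C9 is half changed at 31% of the stretch of the path in which the bonds change, whereas C3-C5 is half changed at 62% of that stretch. The blind forecast that O2-C9 would change before C3-C5 along the path holds: along the path C3-C5 lags behind O2-C9.

Beyond the saddle point the same two contacts are worth inspecting once more, now on the product side. In the calculation, 75% into the stretch of the path in which the bonds change, the electronic energy at B3LYP-D3(BJ)/def2-SVP in the gas phase stands at 12.6 kcal/mol above the minimum at the reactant end of the path; C3-C5 is 2.02 Å long (bond order 0.61), O2-C9 is 2.41 Å long (0.08).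

Two matters remain. As to where the saddle point sits among the bond changes, the blind forecast that the transition state would be central holds: judged by how far the bond changes have come, the transition state is central. Regarding the form of the profile, the forecast that the path would run in one stage holds: the path runs in one stage.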